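A: Here is the drawn step: `[nH]1c(=O)n(cc(c1=O)C)[C@@H]1O[C@@](C[OH:5])(n2cc(C3CCCCC3)nn2)[C@@H](O)C1.c1[n+:4](ccc(c1)N1CCCC1)[C:2](=O)C(C)C.[O-:8]C(C(C)C)=O>>O[C@H]1C[C@@H](O[C@]1(n1nnc(C2CCCCC2)c1)C[O:5][C:2](C(C)C)=O)n1cc(C)c(=O)[nH]c1=O.CC(C([OH:8])=O)C.C1CCCN1c1cc[n:4]cc1`.

B: What is it, as drawn?

A: In kind, the step is an acyl transfer from an acyl pyridinium ion to an alcohol, with a carboxylate taking the proton.

B: Then read the partners off the drawing.

A: In the substrate, O5 is a hydroxyl oxygen on a methylene group, and it carries H5. In the isobutyryl pyrrolidinopyridinium, the carbonyl carbon C2 is bonded to the ring nitrogen N4, which carries the formal positive charge. The pyrrolidino group stands on the ring carbon opposite N4. The isobutyrate carries its formal negative charge on O8.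

B: Which bonds change?

A: O5-C2 forms and H5-O8 forms, while C2-N4 breaks and O5-H5 breaks.

B: What would somebody reason from the drawing? The forecaster had the structures, the bonds that change, the method and the questions, but no number.

A: The forecaster reasoned that O5 would attack C2 with the isobutyrate acting as a general base. The forecaster pictured a single organized transition state.

B: What should cost energy there?

A: The forecaster argued that a tight ion pair would need energy to reorganize. The forecaster reasoned that the pyrrolidino group should lower the electrophilicity of C2.

B: And on the other side?

A: The forecaster reasoned that neutralizing the ion pair would provide a strong driving force. The forecaster judged that these opposing effects would fix the height of the barrier.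

B: What about the two forming bonds to O5 and O8?

A: The forecaster expected H5 to be substantially transferred, since an alkoxide-like oxygen would be needed to bond with C2. The forecaster mistakenly reasoned that the carboxylate should bind the proton much more strongly than the developing alkoxide, though an alkoxide is in fact the stronger base. The forecaster expected H5-O8 to be close to a normal hydroxyl bond. The forecaster expected O5-C2 to be clearly longer than a formed single bond, since C2 should be only partly pyramidalized.

B: Now the calculation. How do the energies come out?

A: The scale is gas-phase electronic energy, from the minimum on the reactant side; at the start of the path the molecules lie together as a single complex. OrbMol v2 (a neural network potential) produced both energies and geometries. The potential approximates ωB97M-V/def2-TZVPD. A small network taught on like steps at the potential's target DFT level adjusted the electronic energies and left the geometries unchanged.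

B: What is the balance of the whole step?

A: The step shows a reaction energy of -11.8 kcal/mol between the path's two minima, where the products stay together as one complex.

B: And the barrier?

A: The calculation arrives at an activation barrier of 7.5 kcal/mol. The blind forecast of 13.0 kcal/mol for the barrier proved 5.5 kcal/mol too high. The start is one located arrangement of the partners, in one conformer, which need not be the lowest.

B: Take the two bonds that break. What are their lengths?

A: The reactant has C2-N4 measuring 1.47 Å in the path's first minimum, and the saddle point has C2-N4 at 1.52 Å at the saddle point. For the hydroxyl bond, the reactant has an O5-H5 length of 1.01 Å at the reactant end of the path, and the saddle point has O5-H5 of length 1.19 Å at the saddle.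

B: How do their bond orders read?

A: GFN2-xTB gave the bond orders, of Wiberg's kind. The optimised saddle point has a C2-N4 bond order of 0.84 at the transition state beside an O5-H5 bond order of 0.40.

B: And the two bonds that form?

A: That same structure has an O5-C2 bond order of 0.27 beside an H5-O8 bond order of 0.43.

B: Give me the new carbon-oxygen bond in ångström.

A: The product has an O5-C2 length of 1.36 Å at the path's end, and the saddle point has O5-C2 of length 2.02 Å in the transition state. The forecast of 1.75 Å for O5-C2 lay 0.27 Å too short.

B: And the bond that H5 makes to the carboxylate?

A: The product has H5-O8 at 0.98 Å at the product end of the path, and the saddle point has H5-O8 of length 1.21 Å in the transition structure. The forecast of 1.12 Å for H5-O8 proved 0.09 Å too short. Electronic energies include no zero-point energy, while a hydrogen moves in this step. Not drawn is a hydrogen bond at the end, from the former H5 to a hydroxyl oxygen (four bonds from O5). At the end of this path the pyridine has left the carbon; a shallow tetrahedral adduct on the way is not ruled out at the reference level.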